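The reactant `C/[C:5](N)=[C:3](/C)[N:7](C)[CH2:9]C` is an alkene whose two carbons, C3 and C5, each carry a methyl group and a nitrogen substituent. On C5 this is an amino group. On C3 it is the tertiary nitrogen N7, which bears a methyl group and an ethyl group, and C9 is the methylene carbon of that ethyl group. In the product `C[C:5](N)(/[C:3](C)=[N:7]/C)[CH2:9]C` the ethyl group sits on C5, which is now bonded to four substituents: methyl, amino, ethyl and C3.

Setting the two drawings side by side gives the list of changes. C9-N7 breaks and C9-C5 forms. N7-C3 rises to a double bond, and C3-C5 drops to a single bond. The four atoms C9, N7, C3 and C5 close a ring of four atoms at the transition state, so the ethyl group is held between a nitrogen and a carbon that are separated by one atom only. Three questions arise. How far from each of its two partners does C9 stand at the saddle point? Which of the two bonds to C9 has changed by the greater share? And what charge does the carbon between its two partners carry?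

On the distances, the calculation gives C9-C5 at 2.54 Å and C9-N7 at 2.16 Å at the transition state. For what comes next, charges are IAO charges and bond orders are Wiberg bond orders in the IAO basis, at B3LYP-D3(BJ)/def2-SVP on the data set's geometries. On the two bonds to C9, the calculation finds that at the transition state, C9-N7 is further along than C9-C5. In shares of the change, C9-N7 stands at 57% of its change in bond order at the transition state, and C9-C5 stands at 30% of its change in bond order. The backbone of the ring shows N7-C3 with a bond order of 1.55 and C3-C5 with a bond order of 1.25. As a whole, the calculation finds that the transition state is central, with a synchronicity of 0.69 at the transition state. On the charges, the calculation places -0.19 e on C9 at the transition state and -0.26 e on N7.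

What does it cost to reach such an arrangement? On the convention: energies are given in electronic energy at B3LYP-D3/TZVP in the gas phase, unless something else is named, and a barrier is counted from the reactant as the data set optimised it on its own. The energies are the RGD1 data set's own, at B3LYP-D3/TZVP; the set assigned the saddle point to this reaction with a trained classifier and reports no path followed from it at a DFT level; bond orders and charges are ours, at B3LYP-D3(BJ)/def2-SVP on the data set's geometries. The calculation gives a barrier in electronic energy at B3LYP-D3/TZVP in the gas phase (above the reactant as the data set optimised it on its own) that comes to 77.1 kcal/mol. For the comparison of the two sides, the calculation gives a reaction energy of -7.9 kcal/mol in electronic energy at B3LYP-D3/TZVP in the gas phase (between the molecules of the two sides, each as the data set optimised it on its own). For the back reaction, in which the ethyl group is returned to N7, the calculation gives a reverse barrier of 85.1 kcal/mol in electronic energy at B3LYP-D3/TZVP in the gas phase (above the product as the data set optimised it on its own).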